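`COC(=O)C[N+:5](=[CH2:3])[O-:1].NC(=O)[CH:4]=[CH2:9]`

Let us put the one change on the board: the group on N5. In one member it is (methoxycarbonyl)methyl, in the other ethyl, and the rest of the two reactions is drawn alike. We start with the (methoxycarbonyl)methyl member as a whole: `COC(=O)C[N+:5](=[CH2:3])[O-:1].NC(=O)[CH:4]=[CH2:9]>>COC(=O)C[N:5]1[CH2:3][C@@H:4](C(N)=O)[CH2:9][O:1]1`. The ethyl member brings `C=[N+]([O-])CC` to the same partner, `C=CC(N)=O`.

Now we read the drawing. C3-C4 forms and O1-C9 forms. C3-N5 drops to a single bond, and C4-C9 drops to a single bond. The product holds a ring of five atoms. Where does the varied group stand in all this? It sits on N5, the middle atom of the dipole, which takes neither new bond. C3 and O1, its two neighbours, each take one. The change therefore sits right next to both atoms of the dipole that gain a bond. That leaves us three questions on the board. What does the group do to the barrier? Does it reach C3-C4 and O1-C9 alike? And where does the step end?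

We take the barrier to begin with, and we fix our convention: here the level is ωB97M-V/def2-TZVP//B3LYP-D3(BJ)/def2-SVP in the gas phase, energies are told in electronic energy and a barrier is measured from the separated molecules, save where something else is named. In the calculation, from the ethyl member to the (methoxycarbonyl)methyl member the barrier in electronic energy above the separated molecules at ωB97M-V/def2-TZVP//B3LYP-D3(BJ)/def2-SVP in the gas phase goes down by 1.1 kcal/mol, from 9.9 kcal/mol to 8.8 kcal/mol.

Next we look at each transition state in turn. The (methoxycarbonyl)methyl member's is exo and s-trans, and the ethyl member's is exo and s-trans. To speak of progress we need a scale: bond orders are Wiberg bond orders in the IAO basis, at B3LYP-D3(BJ)/def2-SVP. Which new bond has come further in each member, the one at C3 or the one at O1? O1-C9 and C3-C4 are about equally far along at the transition state of the (methoxycarbonyl)methyl member, and O1-C9 and C3-C4 are about equally far along at the transition state of the ethyl member. Setting the two members side by side, the two members are about the same in the C3-C4 distance, the O1-C9 distance, the share of its change in bond order that C3-C4 has made and the share of its change in bond order that O1-C9 has made, all at the transition state. And where on the path do these structures stand? The transition state is early in both members.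

We turn to the end of the step, the closed ring, where the reaction energy in electronic energy between the separate, relaxed molecules of the two sides at ωB97M-V/def2-TZVP//B3LYP-D3(BJ)/def2-SVP in the gas phase for the (methoxycarbonyl)methyl member, -38.4 kcal/mol, is lower than that for the ethyl member, -35.6 kcal/mol.

One last look at the two barriers on the board: the barrier in electronic energy above the separated molecules at B3LYP-D3(BJ)/def2-SVP in the gas phase for the (methoxycarbonyl)methyl member, 3.2 kcal/mol, is lower than that for the ethyl member, 5.7 kcal/mol.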